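`CO/[CH:7]=[CH:6]/[CH:3]=[CH:4]/C.O=C[CH:9]=[CH2:1]`

Both dienes carry a methyl group on C4 and differ in one group, the one on C7: methoxy in `C/[CH:4]=[CH:3]/[CH:6]=[CH:7]/OC` and chloro in `C/[CH:4]=[CH:3]/[CH:6]=[CH:7]/Cl`. The partner in each reaction is `[CH2:1]=[CH:9]C=O`, with the aldehyde group on C9 and a methylene end at C1. The new bonds C4-C1 and C7-C9 close a six-membered ring, C3-C6 rises to a double bond, and C3-C4, C6-C7 and C1-C9 drop to single bonds. The varied group sits directly on an atom that forms a new bond.

The forecaster reasoned that the aldehyde group would make acrolein electron-poor and that the diene would supply the occupied frontier orbital. The oxygen lone pair of the methoxy group should raise that orbital and should narrow the frontier gap with acrolein. Chlorine was expected to withdraw inductively and to donate only weakly through its lone pair. The forecaster concluded that the methoxy member would have the lower barrier, and it guessed a definite size for the gap.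

Unless something else is named, an energy here is an electronic energy at ωB97M-V/def2-TZVP on geometries from B3LYP-D3(BJ)/def2-SVP in the gas phase, and a barrier is counted from the separated molecules. On the order of the two barriers, the blind forecast that the methoxy member would have the lower barrier holds: the barrier in electronic energy above the separated molecules at ωB97M-V/def2-TZVP//B3LYP-D3(BJ)/def2-SVP in the gas phase for the chloro member, 16.7 kcal/mol, is higher than that for the methoxy member, 15.2 kcal/mol. The blind forecast of 3.5 kcal/mol for the gap by which the methoxy member would lie below the other, both barriers taken in electronic energy above the separated molecules at ωB97M-V/def2-TZVP//B3LYP-D3(BJ)/def2-SVP in the gas phase, came out 2.0 kcal/mol too large, which counts as a hit. Set side by side, the barrier in electronic energy above the separated molecules at ωB97M-V/def2-TZVP//B3LYP-D3(BJ)/def2-SVP in the gas phase of the chloro member lies 1.5 kcal/mol above that of the methoxy member.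

Both members pass through an endo transition state in which the aldehyde group is s-cis to the C1-C9 double bond and the reacting atoms form a ring of six atoms. By bond order is meant the Wiberg bond order in the IAO basis, by charge the IAO charge, at B3LYP-D3(BJ)/def2-SVP. The varied group stands on C7. The bond to ask about next is C7-C9. C7-C9 has covered 17% of the way to its product bond order at the transition state of the methoxy member, and C7-C9 has covered 22% of the way to its product bond order at the transition state of the chloro member. Each member then has its own relation between the two new bonds: at the transition state of the methoxy member, C7-C9 is less advanced than C4-C1, and at the transition state of the chloro member, C7-C9 is less advanced than C4-C1. The other new bond and its two atoms come next: the two members are about the same in the share of its change in bond order that C4-C1 has made, the charge on C4 and the charge on C1, all at the transition state.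

Now the two ends of C7-C9. At the atom bearing the varied group, the charge on C7 at the transition state of the chloro member, -0.13 e, is more negative than that at the transition state of the methoxy member, 0.10 e. At the atom bearing the aldehyde group, the charge on C9 at the transition state of the chloro member, -0.20 e, is more positive than that at the transition state of the methoxy member, -0.23 e. As for the place of the saddle point on the path, the transition state is early in both members. The step ends in the substituted ring, and there the reaction energy in electronic energy between the separate, relaxed molecules of the two sides at ωB97M-V/def2-TZVP//B3LYP-D3(BJ)/def2-SVP in the gas phase for the methoxy member, -39.8 kcal/mol, is higher than that for the chloro member, -44.5 kcal/mol. Taking the two barriers once more, the barrier in electronic energy above the separated molecules at B3LYP-D3(BJ)/def2-SVP in the gas phase for the chloro member, 9.6 kcal/mol, is higher than that for the methoxy member, 8.0 kcal/mol.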